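The bonding stays the same on both sides of the step: every atom keeps its partners, and the start and the end are drawn alike. Only the relative orientation of the rings is in play, and I have two cases to work through, `n1c2[n:6](nc(s2)-c2cocc2)[c:5](-[c:3]2[c:7]([O:1]C)ccc[cH:2]2)[n:4]1` (molecule A) and `n1c([n:10]2[c:12]([n:15]nc2cc1C)-[c:14]1[cH:16]cc(c[c:11]1[O:9]C)O)[CH3:8]` (molecule B). In each the step is the passage of two linked aromatic rings through one plane. Before reading anything else, I note where the geometries and energies in these notes come from. Both geometries and energies rest on OrbMol v2, which is a neural network potential.

Now the drawings. Each axis joins a carbon of a benzene ring to a carbon of a five-membered ring with nitrogen on each side of it, and each benzene ring carries a methoxy group beside the axis. The difference at the moving part lies in the ring fused at the nitrogen. In molecule A that ring is five-membered and holds a sulfur atom, and the atom bonded to N6 on the far side of the fusion is a nitrogen. In molecule B it is six-membered, and the carbon bonded to N10 carries a methyl group, which holds H8. That methyl group is the feature to watch when the hydrogen side of the benzene ring comes through.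

Molecule A first. Around C3-C5 of molecule A, C2 bears a hydrogen, C7 bears a methoxy group, N4 is bare and N6 belongs to a fused ring. In the flat form of molecule A C7 lines up with N4, and C2 with N6. The twist about C3-C5 of molecule A is about 45° at the outset, 0° at the top and about 45° at the finish. Where C7 of molecule A passes N4, the nearest approach is O1···N4 at 2.67 Å. Next come the energies, and the reference for them needs fixing first. Barriers start from the starting minimum, in gas-phase electronic energy. The search gives a saddle point 1.4 kcal/mol above the start for molecule A. One starting conformer of each molecule was followed. End minus start of molecule A comes to 0.0 kcal/mol, and the two count as level. The potential was built to copy ωB97M-V with def2-TZVPD.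

Now the second drawing, with its fused pair of a five-membered and a six-membered ring, and a second methyl group further round the six-membered ring. Next to the axis of molecule B, N10 belongs to a fused ring, N15 is bare, C11 bears a methoxy group and C16 bears a hydrogen. Going through the plane brings C11 of molecule B past N15 and C16 past N10. The angle between the two ring planes of molecule B is about 65° at the outset, 13° at the top and about 65° at the finish. At the top the torsion angle C11-C14-C12-N10 of molecule B comes to 162°. On the methoxy side, at the top, where C11 of molecule B meets N15, O9···N15 is down to 2.54 Å. Where C16 of molecule B passes N10, H16···H8 closes to 1.85 Å at the top. C14-C12 of molecule B goes from 1.47 Å at the outset to 1.49 Å at the top and to 1.47 Å at the finish. At the outset the angle C16-C14-C12 of molecule B is 121°, at the top 124°, at the finish 121°. The step costs a barrier of 20.9 kcal/mol for molecule B. One transition state was located for each molecule, and others may exist. The end of molecule B lies at 0.0 kcal/mol against the start, which counts as level.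

Side by side, the comparison is direct. The barrier of molecule B is 19.5 kcal/mol higher than that of molecule A. Away from the axis, molecule A carries a furan ring on the sulfur-containing ring, and molecule B carries a hydroxy group across the benzene ring from C14. These molecules differ in more than the groups beside the axis.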